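`C/[CH:6]=[S+:3]/[O-:2].FC(F)(F)[C:7]#[C:5]C(F)(F)F>>C[C@@H:6]1[S:3][O:2][C:5](C(F)(F)F)=[C:7]1C(F)(F)F`

`COC/[CH:6]=[S+:3]/[O-:2].FC(F)(F)[C:7]#[C:5]C(F)(F)F>>COC[C@H:6]1[S:3][O:2][C:5](C(F)(F)F)=[C:7]1C(F)(F)F`

One class holds both reactions shown: taken from left to right as drawn, either one is a 1,3-dipolar cycloaddition of a sulfine (a thiocarbonyl oxide) to an alkyne.

The single change between the two is the group on C6: the methyl member has a methyl group there, the methoxymethyl member a methoxymethyl group. On the left-hand side of each reaction stand two molecules. One is the sulfine, an open chain of C6, S3 and O2, with C6 doubly bonded to S3, a formal plus charge on S3 and a formal minus charge on O2. The other is the alkyne, C7 triple-bonded to C5, with a trifluoromethyl group on each of these two carbons. On the right-hand side stands one molecule, a five-membered ring that runs C6, S3, O2, C5, C7 and back to C6. Two bonds form: C6-C7 and O2-C5. C6-S3 drops to a single bond. C7-C5, triple on the left, is a double bond in the ring. No bond is lost outright, and the formal charges on S3 and O2 are gone. On the right, C6 carries a hydrogen, the varied group, S3 and C7, and it is drawn as a stereocentre. In each member the varied group is bonded directly to C6, on the left as on the right, which puts it on an atom whose bonds change. In the methoxymethyl member the carbon attached to C6 carries the ether oxygen, and that oxygen and its methyl stand further off from the atoms whose bonds change.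

The four numbers rest on the structures optimised at B3LYP-D3(BJ)/def2-SVP; which member has the lower, that is the more negative, reaction energy is said only for differences above 1.0 kcal/mol; either member's reaction energy is a difference between the separate, relaxed molecules of the two sides: right-hand side less left-hand side; gas phase and electronic energy are common to the four reaction energies. The reaction energies at B3LYP-D3(BJ)/def2-SVP are -71.8 kcal/mol (the methyl member) and -74.0 kcal/mol (the methoxymethyl member); the difference comes to 2.2 kcal/mol, and the lower value belongs to the methoxymethyl member. The methyl member has a reaction energy of -51.1 kcal/mol at B3LYP-D3(BJ)/def2-TZVP, the methoxymethyl member one of -52.1 kcal/mol; neither is named as the lower, since 1.0 kcal/mol is too close to call. The methoxymethyl member's reaction energy less the methyl member's equals the energy of an exchange on paper, in which the methoxymethyl member's reaction runs forwards and the methyl member's backwards. Putting B3LYP-D3(BJ)/def2-TZVP in place of B3LYP-D3(BJ)/def2-SVP shifts the methyl member's reaction energy by +20.7 kcal/mol and the methoxymethyl member's by +21.9 kcal/mol: the difference goes from -2.2 kcal/mol to -1.0 kcal/mol, a change of 1.2 kcal/mol. In this class, where 566 pairs of 461 reactions are counted, 0.6 kcal/mol is the median size of a difference's change, 18.9 kcal/mol that of a reaction energy's shift; in eight pairs out of ten the change is 1.3 kcal/mol or less; for the 435 pairs that can be ranked at B3LYP-D3(BJ)/def2-SVP, the ranking at B3LYP-D3(BJ)/def2-TZVP is the same in 389, reversed in none and too close to call in 46; this pair is part of that count. In the case of one more pair from this class, carry the difference at B3LYP-D3(BJ)/def2-SVP over unchanged; eight times out of ten the difference at B3LYP-D3(BJ)/def2-TZVP lies within 1.3 kcal/mol of that; of the 435 ranked pairs the ranking survives in 389; one reaction energy alone shifts by 18.9 kcal/mol in the median, at least double the 0.6 kcal/mol of a difference; whether either level is right in itself, these counts do not say. For this pair the rule is off by 1.2 kcal/mol, a miss within the 1.3 kcal/mol that covers eight pairs in ten; and a ranking is possible at B3LYP-D3(BJ)/def2-SVP (the methoxymethyl member lower) but not at B3LYP-D3(BJ)/def2-TZVP.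

How often such an estimate holds was counted on some computed cases of the class; for further cases it may hold less often.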